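The forecaster judged the hydrogen on boron to be hydridic at first sight, and we should put the structures on the board to follow that thought. Up it goes: `C[BH-:4](C)[N+:1](c1cccc(F)c1)=[CH2:5]>>C[B:4](C)[N:1](c1cccc(F)c1)[CH3:5]`. The step drawn here, read from left to right, is a hydride shift from boron to carbon in the Lewis adduct of a borane and an imine. The step starts from the Lewis adduct of the borane and the imine, and the B-N bond stays; this calculation treats that adduct alone, in the gas phase.

Let us read the drawing slowly. On the left, B4 carries two methyl groups, H4 and a formal negative charge, and it is bonded to N1. N1 carries a formal positive charge, the aryl ring with its fluorine meta to nitrogen, and a double bond to the methylene carbon C5. So B4 and C5 are both bonded to N1. On the right, the former H4 is bonded to C5, which is now a methyl group on nitrogen, and both formal charges are gone. The H4-C5 bond forms, the B4-H4 bond breaks, and C5-N1 drops to a single bond.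

The forecaster reasoned that C5 was strongly electrophilic. It reasoned that H4 would reach C5 through a four-membered arrangement of boron, nitrogen, carbon and hydrogen. The forecaster argued that the charged adduct would collapse to a neutral product with a large driving force. It expected a strong carbon-hydrogen bond to replace a weaker boron-hydrogen bond. The forecaster reasoned that the hydrogen would still have to move along a bent path between two atoms bonded to a common neighbour. That bent path should keep the barrier from vanishing, however large the driving force might be. The forecaster reasoned that so large a driving force would put the transition state toward the reactant side. It expected the B4-H4 bond to be stretched only a little at that point, and it expected the H4-C5 distance to be still long. The forecaster concluded that the transition state would be early.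

Now we turn to the calculation, and to the energies. What follows is electronic energy at M06-2X/def2-TZVP on geometries from B3LYP-D3(BJ)/def2-SVP in the gas phase wherever nothing else is named, with each barrier counted from the minimum at the reactant end of the path. For the two structures on the board the calculation puts down a reaction energy in electronic energy between the minima at the two ends of the path at M06-2X/def2-TZVP//B3LYP-D3(BJ)/def2-SVP in the gas phase that comes to -39.9 kcal/mol. For the climb between them it has a 24.0 kcal/mol barrier in electronic energy above the minimum at the reactant end of the path at M06-2X/def2-TZVP//B3LYP-D3(BJ)/def2-SVP in the gas phase. The blind forecast of 18.0 kcal/mol for the barrier in electronic energy above the minimum at the reactant end of the path at M06-2X/def2-TZVP//B3LYP-D3(BJ)/def2-SVP in the gas phase came out 6.0 kcal/mol too low.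

Next we go to the geometry, beginning with the new bond. It stands at an H4-C5 distance of 1.10 Å at the product end of the path, and the transition state has an H4-C5 distance of 1.95 Å at the transition state. The forecast of 1.50 Å for H4-C5 came out 0.45 Å too short. Then we take the bond that breaks, which has a B4-H4 distance of 1.23 Å at the reactant end of the path and then a B4-H4 distance of 1.26 Å at the transition state. The forecast of 1.35 Å for B4-H4 came out 0.09 Å too long, which counts as a hit.

Distances are one way of looking at this structure, and electrons are another. By bond order is meant the Wiberg bond order in the IAO basis, by charge the IAO charge, at B3LYP-D3(BJ)/def2-SVP. On the two bonds to the moving hydrogen, the optimised structure carries a bond order of 0.10 for H4-C5 at the transition state and a bond order of 0.78 for B4-H4. The two bonds at nitrogen come next on the board, with a bond order of 1.54 for C5-N1 and a bond order of 0.49 for B4-N1.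

We also write a pair of charges beside each of the three atoms around the moving hydrogen. Boron has -0.01 e on B4 at the reactant end of the path, then 0.09 e on B4 at the transition state. The hydrogen has -0.06 e on H4 at the reactant end of the path, then -0.01 e on H4 at the transition state. The methylene carbon has -0.06 e on C5 at the reactant end of the path, then 0.00 e on C5 at the transition state.

What remains is the look of the transition state, so we ask how far each bond has come. H4-C5 has made 10% of its change in bond order. B4-H4 has made 17% of its change in bond order. On average the two forming and breaking bonds stand at 13% of their change in bond order. Along the path the bonds change in one stage. The blind forecast that the transition state would be early holds: this is an early transition state.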